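Which bonds change in the step `C[N:7](C)[CH:1](C)[N:5]=[C:9](N)N>>C[N:7](C)[C:9](N)(N)/[N:5]=[CH:1]/C`, and what barrier does it have? The class of this step gathers steps that start from one molecule, drawn from a public data set and recomputed at one level, in each of which, as here, a carbon-nitrogen bond forms, a carbon-nitrogen bond breaks, a carbon-nitrogen single bond becomes a double bond and a carbon-nitrogen double bond becomes a single bond. For the class it counts which bonds change and which of them share an atom, nothing else in the molecule; no member has more than 10 non-hydrogen atoms.

C1 carries one hydrogen, a methyl group and two nitrogens, N5 and N7. N7 is the nitrogen of a dimethylamino group, with two methyl groups and no hydrogen. N5 has no hydrogen either: it is singly bonded to C1 and doubly bonded to C9. C9 carries two amino groups besides N5. The reactant is a guanidine whose central carbon is C9, and N5 is its one substituted nitrogen.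

Four bonds change. C1-N7 breaks, and the new bond N7-C9 forms, which places the dimethylamino group on C9. In the same step, C9-N5 drops to a single bond and C1-N5 rises to a double bond. At the saddle point the reacting atoms C1, N5, C9 and N7 form a ring of four atoms. In the product, an imine, C1 bears one hydrogen, a methyl group and the double bond to N5; C9 bears four nitrogens: N5, N7 and those of the two amino groups.

B3LYP-D3(BJ)/def2-SVP, gas phase, for energies, geometries and harmonic frequencies alike; in this class one molecule passes through the saddle point, and both barriers count from the minimum at the reactant end of the path. The zero-point energy is the vibrational energy left at absolute zero; the saddle point's share less the starting point's is added to the electronic barrier. This step's barrier goes from 58.7 kcal/mol in electronic energy to 56.4 kcal/mol with zero-point energy: by -2.3 kcal/mol. The class is counted over 99 steps: their median correction is -1.6 kcal/mol, and four in five of them fall between -2.5 kcal/mol and -0.8 kcal/mol; the step told here lies inside that range. The rule to carry over: electronic barrier less 1.6 kcal/mol gives the barrier with zero-point energy, within 0.9 kcal/mol for at least four in five counted steps. Applied here the rule yields 57.1 kcal/mol, the calculation 56.4 kcal/mol; that leaves 0.7 kcal/mol, which is inside the margin.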